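The bonds to be made in `CO/[CH:4]=[CH:5]/[CH:9]=[O:6].Clc1ccc([CH:1]=[CH2:2])cc1>>CO[C@H:4]1[CH:5]=[CH:9][O:6][C@@H:1](c2ccc(Cl)cc2)[CH2:2]1` are C4-C2 and O6-C1. In `CO/[CH:4]=[CH:5]/[CH:9]=[O:6]` the chain runs from C4, which bears the methoxy group, through C5 and C9 to the carbonyl oxygen O6, and in `Clc1ccc([CH:1]=[CH2:2])cc1` the chlorophenyl group stands on C1, with C2 as the methylene end. C4-C2 closes one end of the new ring and O6-C1 closes the other, which gives a six-membered ring with O6 in it. On the way C4-C5 drops to a single bond, C9-O6 drops to a single bond and C2-C1 drops to a single bond, while C5-C9 rises to a double bond. The step drawn here, read from left to right, is a hetero-Diels-Alder reaction of a heterodiene with an alkene.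

The saddle point and the minima on both sides were optimised at B3LYP-D3(BJ)/def2-SVP, and every other level here is a single point on those geometries. At the saddle point the reacting atoms form a ring of six atoms, and its shape is endo. How far does the barrier of this one saddle point differ from level to level? Which way does each shift go, and how high is each barrier? And what reaction energy stands beside it at each level? The level is B3LYP-D3(BJ)/def2-SVP in the gas phase, the energies are given in electronic energy and a barrier is counted from the separated molecules, unless something else is named.

Two of the single points share one basis set, two others share one functional, and one level stands between these pairs in the order taken here. For the first pair, from B3LYP-D3(BJ)/def2-SVP to B3LYP/6-31G(d)//B3LYP-D3(BJ)/def2-SVP the barrier, counted from the separated molecules, rises by 9.3 kcal/mol; both barriers are in electronic energy in the gas phase. Within the same pair, from B3LYP-D3(BJ)/def2-SVP to B3LYP-D3(BJ)/6-31G(d)//B3LYP-D3(BJ)/def2-SVP the barrier, counted from the separated molecules, moves by 0.3 kcal/mol: the two values count as about the same; both barriers are in electronic energy in the gas phase. For the level between the pairs, from B3LYP-D3(BJ)/def2-SVP to M06-2X/6-311+G(d,p)//B3LYP-D3(BJ)/def2-SVP the barrier, counted from the separated molecules, rises by 4.9 kcal/mol; both barriers are in electronic energy in the gas phase. In the last pair, from B3LYP-D3(BJ)/def2-SVP to ωB97X-D/def2-SVP//B3LYP-D3(BJ)/def2-SVP the barrier, counted from the separated molecules, rises by 3.4 kcal/mol; both barriers are in electronic energy in the gas phase. For its second member, from B3LYP-D3(BJ)/def2-SVP to ωB97X-D/def2-TZVP//B3LYP-D3(BJ)/def2-SVP the barrier, counted from the separated molecules, rises by 7.7 kcal/mol; both barriers are in electronic energy in the gas phase.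

Now the barriers themselves. In the calculation, level after level on the same structures (the saddle point and the minima on both sides, from B3LYP-D3(BJ)/def2-SVP), the barrier in electronic energy above the separated molecules in the gas phase reads 18.5 kcal/mol at B3LYP-D3(BJ)/def2-SVP, 27.8 kcal/mol at B3LYP/6-31G(d), 18.2 kcal/mol at B3LYP-D3(BJ)/6-31G(d), 23.4 kcal/mol at M06-2X/6-311+G(d,p), 21.9 kcal/mol at ωB97X-D/def2-SVP and 26.2 kcal/mol at ωB97X-D/def2-TZVP.

Now the reaction energies, in the same order. The two sides of the step are separated by a reaction energy that comes to -19.3 kcal/mol in electronic energy between the separate, relaxed molecules of the two sides at B3LYP-D3(BJ)/def2-SVP in the gas phase. For the first pair of single points the calculation has a reaction energy that comes to -12.6 kcal/mol in electronic energy between the separate, relaxed molecules of the two sides at B3LYP/6-31G(d)//B3LYP-D3(BJ)/def2-SVP in the gas phase, and beside it stands a reaction energy that comes to -19.3 kcal/mol in electronic energy between the separate, relaxed molecules of the two sides at B3LYP-D3(BJ)/6-31G(d)//B3LYP-D3(BJ)/def2-SVP in the gas phase. The level between the pairs yields a reaction energy that comes to -22.7 kcal/mol in electronic energy between the separate, relaxed molecules of the two sides at M06-2X/6-311+G(d,p)//B3LYP-D3(BJ)/def2-SVP in the gas phase. The last pair brings a reaction energy that comes to -25.6 kcal/mol in electronic energy between the separate, relaxed molecules of the two sides at ωB97X-D/def2-SVP//B3LYP-D3(BJ)/def2-SVP in the gas phase, and with it a reaction energy that comes to -19.5 kcal/mol in electronic energy between the separate, relaxed molecules of the two sides at ωB97X-D/def2-TZVP//B3LYP-D3(BJ)/def2-SVP in the gas phase.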